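`C[N:4](C)C.C1C[C@@H:2]([Br:9])[CH2:5]C1`

Look with me at the structures as drawn. The substrate is a five-membered carbon ring. C2 carries the bromine Br9, and its ring neighbour C5 bears only hydrogens, H5 among them. The nitrogen N4 carries three methyl groups and no hydrogen. Here is the whole step: `C[N:4](C)C.C1C[C@@H:2]([Br:9])[CH2:5]C1>>C[NH+:4](C)C.[Br-:9].C1C[CH:2]=[CH:5]C1`. As drawn, from left to right, this step is an E2 elimination from an alkyl halide with an amine as the base. Which bonds change? The N4-H5 bond forms, H5-C5 breaks, C2-Br9 breaks, and C5-C2 rises to a double bond. The saddle point has the anti shape: the hydrogen that the base takes and the leaving group lie on opposite sides of the carbon-carbon bond that becomes the double bond.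

How high should the climb be? The forecaster reasoned that the amine was neutral and only moderately strong, and that the bromide had no activating group. The hydrogen on C5 should be an ordinary alkyl hydrogen with no acidifying neighbour. The transition state would have to build charge separation, positive on the nitrogen and negative on the bromine. The forecaster reasoned that the polar medium would ease that separation only in part. And the overall energy? The forecaster reasoned that breaking the carbon-hydrogen and carbon-bromine bonds would cost energy, and that moving the proton to the amine would recover only part of it. It expected the separated ions to remain uphill of the reactants.

Now for the numbers, and one convention to start: unless something else is named, an energy here is an electronic energy at ωB97M-V/def2-TZVP on geometries from B3LYP-D3(BJ)/ma-def2-SVP (with p functions on hydrogen) in a conductor-like polarizable continuum model of acetonitrile, and a barrier is counted from the separated molecules; the geometries were optimised in that medium too. For this saddle point the calculation arrives at a barrier in electronic energy above the separated molecules at ωB97M-V/def2-TZVP//B3LYP-D3(BJ)/ma-def2-SVP (with p functions on hydrogen) in a conductor-like polarizable continuum model of acetonitrile that comes to 18.1 kcal/mol. The blind forecast of 27.0 kcal/mol for the barrier in electronic energy above the separated molecules at ωB97M-V/def2-TZVP//B3LYP-D3(BJ)/ma-def2-SVP (with p functions on hydrogen) in a conductor-like polarizable continuum model of acetonitrile lies 8.9 kcal/mol over the calculated value.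

What happens when you leave the bare electronic energy? One step on, the saddle point has a barrier in electronic energy with zero-point energy above the separated molecules at ωB97M-V/def2-TZVP//B3LYP-D3(BJ)/ma-def2-SVP (with p functions on hydrogen) in a conductor-like polarizable continuum model of acetonitrile that comes to 16.4 kcal/mol. Next comes a barrier in enthalpy above the separated molecules at ωB97M-V/def2-TZVP//B3LYP-D3(BJ)/ma-def2-SVP (with p functions on hydrogen) in a conductor-like polarizable continuum model of acetonitrile that comes to 16.8 kcal/mol. Free energy is the next stop, and there you meet a barrier in free energy (harmonic, 1 atm) above the separated molecules at ωB97M-V/def2-TZVP//B3LYP-D3(BJ)/ma-def2-SVP (with p functions on hydrogen) in a conductor-like polarizable continuum model of acetonitrile that comes to 26.2 kcal/mol. Change the treatment of the low modes and you have a barrier in free energy (low modes after Grimme, 1 atm) above the separated molecules at ωB97M-V/def2-TZVP//B3LYP-D3(BJ)/ma-def2-SVP (with p functions on hydrogen) in a conductor-like polarizable continuum model of acetonitrile that comes to 27.5 kcal/mol.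

What is a standard state? The standard state of a free energy is the fixed concentration or pressure at which each species is taken to stand. Move to the other standard state and the harmonic treatment gives a barrier in free energy (harmonic, 1 M) above the separated molecules at ωB97M-V/def2-TZVP//B3LYP-D3(BJ)/ma-def2-SVP (with p functions on hydrogen) in a conductor-like polarizable continuum model of acetonitrile that comes to 24.3 kcal/mol. The Grimme treatment there gives a barrier in free energy (low modes after Grimme, 1 M) above the separated molecules at ωB97M-V/def2-TZVP//B3LYP-D3(BJ)/ma-def2-SVP (with p functions on hydrogen) in a conductor-like polarizable continuum model of acetonitrile that comes to 25.6 kcal/mol.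

How far does the method move the number? Keeping the structures of the saddle point and of the minima on both sides as B3LYP-D3(BJ)/ma-def2-SVP (with p functions on hydrogen) gave them, the barrier in electronic energy above the separated molecules in a conductor-like polarizable continuum model of acetonitrile is 8.7 kcal/mol at B3LYP-D3(BJ)/ma-def2-SVP (with p functions on hydrogen), 10.8 kcal/mol at B3LYP-D3(BJ)/def2-TZVP, 15.1 kcal/mol at ωB97X-D/def2-TZVP and 18.1 kcal/mol at ωB97M-V/def2-TZVP.

And the medium? Across the continuum models, going from the gas phase to a conductor-like polarizable continuum model of dichloromethane at B3LYP-D3(BJ)/ma-def2-SVP (with p functions on hydrogen), both on the geometries optimised in a conductor-like polarizable continuum model of acetonitrile, in electronic energy, lowers the barrier, counted from the separated molecules, by 11.9 kcal/mol. Likewise, going from the gas phase to a conductor-like polarizable continuum model of acetonitrile at B3LYP-D3(BJ)/ma-def2-SVP (with p functions on hydrogen), both on the geometries optimised in a conductor-like polarizable continuum model of acetonitrile, in electronic energy, lowers the barrier, counted from the separated molecules, by 13.6 kcal/mol. Last, going from the gas phase to a conductor-like polarizable continuum model of water at B3LYP-D3(BJ)/ma-def2-SVP (with p functions on hydrogen), both on the geometries optimised in a conductor-like polarizable continuum model of acetonitrile, in electronic energy, lowers the barrier, counted from the separated molecules, by 13.9 kcal/mol.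

Where does the step lead? The path carries a -16.2 kcal/mol reaction energy in electronic energy between the minima at the two ends of the path at B3LYP-D3(BJ)/ma-def2-SVP (with p functions on hydrogen) in a conductor-like polarizable continuum model of acetonitrile. It also carries a -12.1 kcal/mol reaction energy in electronic energy between the minima at the two ends of the path at ωB97M-V/def2-TZVP//B3LYP-D3(BJ)/ma-def2-SVP (with p functions on hydrogen) in a conductor-like polarizable continuum model of acetonitrile. The step shows a -7.3 kcal/mol reaction energy in electronic energy between the separate, relaxed molecules of the two sides at ωB97M-V/def2-TZVP//B3LYP-D3(BJ)/ma-def2-SVP (with p functions on hydrogen) in a conductor-like polarizable continuum model of acetonitrile. The blind forecast of 7.0 kcal/mol for the reaction energy in electronic energy between the separate, relaxed molecules of the two sides at ωB97M-V/def2-TZVP//B3LYP-D3(BJ)/ma-def2-SVP (with p functions on hydrogen) in a conductor-like polarizable continuum model of acetonitrile lies 14.3 kcal/mol over the calculated value.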